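Let us put the step on the board: `CCC(=O)C[CH2:7][C:3](C)(C)[S@@:5](C)=[O:1]>>CCC(=O)C[CH:7]=[C:3](C)C.C[S:5][OH:1]`. Reading the labels, H7-O1 has to form, while H7-C7 and C3-S5 have to break. So H7 moves from C7 to O1, the oxygen on S5, and S5 leaves C3, taking its methyl group and O1 with it. C3 keeps its two methyl groups, C7 keeps the chain that carries the ketone, C7-C3 rises to a double bond, and S5-O1 drops to a single bond. The step drawn here, read from left to right, is a sulfoxide syn elimination.

We take the geometries of the saddle point and of the minima on both sides from an optimisation at B3LYP-D3(BJ)/def2-SVP. Every other level we use today is a single point on those geometries. Three questions go on the board. How high is the barrier at the level of the geometry? What does the whole step cost? And how far do these two numbers differ from level to level?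

Our convention comes next: here the level is B3LYP-D3(BJ)/def2-SVP in the gas phase, energies are told in electronic energy and a barrier is measured from the reactant at its lowest located minimum, save where something else is named. The climb to the saddle point comes out as a barrier of 23.7 kcal/mol in electronic energy above the reactant at its lowest located minimum at B3LYP-D3(BJ)/def2-SVP in the gas phase. Setting the two product molecules against the reactant, we write down a reaction energy of 13.1 kcal/mol in electronic energy between the separate, relaxed molecules of the two sides at B3LYP-D3(BJ)/def2-SVP in the gas phase.

Next on the board is the single point at B3LYP-D3(BJ)/def2-TZVP, where only the basis set differs from the level of the geometry. The calculation has a barrier of 29.0 kcal/mol in electronic energy above the reactant at its lowest located minimum at B3LYP-D3(BJ)/def2-TZVP//B3LYP-D3(BJ)/def2-SVP in the gas phase. For the step as a whole we note a reaction energy of 16.4 kcal/mol in electronic energy between the separate, relaxed molecules of the two sides at B3LYP-D3(BJ)/def2-TZVP//B3LYP-D3(BJ)/def2-SVP in the gas phase. From B3LYP-D3(BJ)/def2-SVP to B3LYP-D3(BJ)/def2-TZVP//B3LYP-D3(BJ)/def2-SVP the barrier, counted from the reactant at its lowest located minimum, rises by 5.3 kcal/mol; both barriers are in electronic energy in the gas phase.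

Now we take the single point at B3LYP/6-31G(d), which differs from the level of the geometry in its functional and in its basis set. Here the climb comes out as a barrier of 25.9 kcal/mol in electronic energy above the reactant at its lowest located minimum at B3LYP/6-31G(d)//B3LYP-D3(BJ)/def2-SVP in the gas phase. Beside it we write a reaction energy of 6.6 kcal/mol in electronic energy between the separate, relaxed molecules of the two sides at B3LYP/6-31G(d)//B3LYP-D3(BJ)/def2-SVP in the gas phase. From B3LYP-D3(BJ)/def2-SVP to B3LYP/6-31G(d)//B3LYP-D3(BJ)/def2-SVP the barrier, counted from the reactant at its lowest located minimum, rises by 2.2 kcal/mol; both barriers are in electronic energy in the gas phase.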